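`C[C:7]1=[C:1](O)C=[CH:2][C:6]1=O`

A: Two bonds as drawn. C1-C2 forms and C6-C2 breaks. The reactant is `C[C:7]1=[C:1](O)C=[CH:2][C:6]1=O`, a ring of five carbons in which C6 carries the carbonyl oxygen and C1 the hydroxyl group.
B: And where does C6 end up once it has let go of C2?
A: It stays bonded to C7 and to its oxygen. In the product `C[C:7](=[C:6]=O)[C:1]1(O)C=[CH:2]1` the C6-C7 bond rises to a double bond, and the C1-C7 bond drops to a single bond. C2 is then bonded to C1, so a ring of three carbons closes, with the hydroxyl group still on C1.
B: So C2 moves from C6 over to C1. Which atoms take part at the saddle point?
A: C1, C2, C6 and C7. At the saddle point the reacting atoms form a ring of four atoms.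
B: Then the open questions. How high is the climb, where does the product end lie, and how much does the number move when another functional is put on the same optimised structures?
A: The convention comes ahead of any energy: energies are given in electronic energy at B3LYP-D3(BJ)/def2-SVP in the gas phase, unless something else is named, and a barrier is counted from the minimum at the reactant end of the path. For the climb the calculation gives a barrier of 79.1 kcal/mol in electronic energy above the minimum at the reactant end of the path at B3LYP-D3(BJ)/def2-SVP in the gas phase.
B: And the product end?
A: There the calculation gives a reaction energy of 57.2 kcal/mol in electronic energy between the minima at the two ends of the path at B3LYP-D3(BJ)/def2-SVP in the gas phase.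
B: Take the dispersion term away and keep the functional. What does the climb do?
A: According to the calculation, at B3LYP-D3(BJ)/def2-SVP, in electronic energy, the D3(BJ) dispersion term moves the barrier, counted from the minimum at the reactant end of the path, by 0.5 kcal/mol, which counts as about the same.
B: Now change the functional and the basis set. What comes next?
A: According to the calculation, going from B3LYP-D3(BJ)/def2-SVP to M06-2X/def2-TZVP//B3LYP-D3(BJ)/def2-SVP, in electronic energy in the gas phase, moves the barrier, counted from the minimum at the reactant end of the path, by 0.6 kcal/mol, which counts as about the same. For the product end that functional gives a reaction energy of 50.3 kcal/mol in electronic energy between the minima at the two ends of the path at M06-2X/def2-TZVP//B3LYP-D3(BJ)/def2-SVP in the gas phase.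
B: And the remaining functional?
A: According to the calculation, going from B3LYP-D3(BJ)/def2-SVP to ωB97M-V/def2-TZVP//B3LYP-D3(BJ)/def2-SVP, in electronic energy in the gas phase, moves the barrier, counted from the minimum at the reactant end of the path, by 0.5 kcal/mol, which counts as about the same. Its value for the product end is a reaction energy of 54.1 kcal/mol in electronic energy between the minima at the two ends of the path at ωB97M-V/def2-TZVP//B3LYP-D3(BJ)/def2-SVP in the gas phase.
B: Put the four climbs side by side for me.
A: The calculation finds that on the geometries optimised at B3LYP-D3(BJ)/def2-SVP, the saddle point's and those of the minima on both sides, the barrier in electronic energy above the minimum at the reactant end of the path in the gas phase comes to 78.6 kcal/mol at B3LYP/def2-SVP, 78.5 kcal/mol at M06-2X/def2-TZVP, 78.6 kcal/mol at ωB97M-V/def2-TZVP and 79.1 kcal/mol at B3LYP-D3(BJ)/def2-SVP.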